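`[CH2:3]=[S+:2][O-:7].c1ccc(C[C:8]#[CH:6])nc1`

The ring in which the bonds change has five atoms: C3, S2 and O7 come from `[CH2:3]=[S+:2][O-:7]`, C6 and C8 from the triple bond of `c1ccc(C[C:8]#[CH:6])nc1`. S2 carries a formal positive charge and O7 a formal negative one, and C3 is double-bonded to S2. For the 2-pyridyl member the whole reaction is drawn as `[CH2:3]=[S+:2][O-:7].c1ccc(C[C:8]#[CH:6])nc1>>c1ccc(C[C:8]2=[CH:6][O:7][S:2][CH2:3]2)nc1`. C3-C8 forms at one end of the triple bond, O7-C6 forms at the other, and C3-S2 drops to a single bond. C8-C6 is drawn triple on the left and double on the right, and S2 ends up between C3 and O7 in the new ring.

The second member swaps one group: in place of the 2-pyridyl ring, `CCOC(=O)C[C:8]#[CH:6]` carries an ethoxycarbonyl group. The partner with the sulfur stays as it was. In both members the varied group hangs on the methylene carbon joined to C8. It stands on no reacting atom and next to none: one carbon lies between it and C8, an atom that takes on a new bond. Does a ring nitrogen or an ester group reach the reacting atoms from that distance at all? How high is the barrier in each member, and does the swap move it?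

The setting, unless another is named: electronic energy, ωB97M-V/def2-TZVP//B3LYP-D3(BJ)/def2-SVP, the gas phase, with a barrier measured from the separated molecules. In the calculation, from the ethoxycarbonyl member to the 2-pyridyl member the barrier in electronic energy above the separated molecules at ωB97M-V/def2-TZVP//B3LYP-D3(BJ)/def2-SVP in the gas phase goes up by 1.2 kcal/mol, from 21.7 kcal/mol to 22.9 kcal/mol.

Now each member's saddle point. By bond order is meant the Wiberg bond order in the IAO basis, at B3LYP-D3(BJ)/def2-SVP. C8 carries the side chain with the varied group. The bond to ask about next is C3-C8, and then O7-C6, at the terminal carbon C6. How long is each at the saddle point, and what share of its change in bond order has each made by then? In the calculation, the two members are about the same in the C3-C8 distance, the O7-C6 distance, the share of its change in bond order that C3-C8 has made and the share of its change in bond order that O7-C6 has made, all at the transition state. Along the path, the transition state is early in both members.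

The step ends with the five-membered ring closed, and the reaction energy in electronic energy between the separate, relaxed molecules of the two sides at ωB97M-V/def2-TZVP//B3LYP-D3(BJ)/def2-SVP in the gas phase for the 2-pyridyl member, -51.5 kcal/mol, is higher than that for the ethoxycarbonyl member, -53.3 kcal/mol. For a second look at the barriers, the barrier in electronic energy above the separated molecules at B3LYP-D3(BJ)/def2-SVP in the gas phase for the 2-pyridyl member, 11.8 kcal/mol, is higher than that for the ethoxycarbonyl member, 10.7 kcal/mol.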